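Student: Here is the reaction: `C[CH2:7][OH:6].CCOC[CH:9]=[O:1]>>C[CH:7]=[O:6].CCOC[CH2:9][OH:1]`. Which bonds change, and how does the step run along its path?

Tutor: Start with the groups on the reacting atoms. C7 carries a methyl group, the oxygen O6 and the hydrogen H7, and O6 carries H6. C9 is double-bonded to O1 and joined to a methylene group that bears an ethoxy group. The drawing asks H7 to move from C7 to C9 and H6 to move from O6 to O1. H7-C9 and H6-O1 form, while H7-C7 and O6-H6 break. C7-O6 rises to a double bond and C9-O1 drops to a single bond.

The step drawn here, read from left to right, is an uncatalysed transfer of two hydrogens from an alcohol to a carbonyl group.

What would one expect from these structures alone? The forecaster reasoned that H7 would have to cross between two weakly polarised carbons with no catalyst to help, and that this crossing would be the expensive part. It reasoned that H6 would have the cheap move and would run ahead of H7. The forecaster judged that H7-C7 would change before H7-C9. The forecaster concluded that the profile would show two stages across one saddle point. It judged that the group on C9 would shift the balance only mildly, and that the transition state would stay central.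

Now to the calculation. For the energies along the path, unless something else is named, barriers are counted from the complex of the two partners and given in electronic energy, in the gas phase, at B3LYP-D3(BJ)/def2-SVP. Charges are IAO charges and bond orders are Wiberg bond orders in the IAO basis.

Take H7 between C7 and C9, and H6 between O6 and O1: at 2% of the stretch of the path in which the bonds change, the electronic energy at B3LYP-D3(BJ)/def2-SVP in the gas phase is 8.0 kcal/mol above the complex of the two partners, with H7-C9 at 1.90 Å (bond order 0.06), H6-O1 at 1.67 Å (0.10), H7-C7 at 1.11 Å (0.88), O6-H6 at 0.97 Å (0.78).

Where does the transition state lie? The transition state is reached at 47% of the stretch of the path in which the bonds change. The blind forecast that the transition state would be central holds: judged by how far the bond changes have come at the transition state, 49% on average (under 40% early, over 60% late), the transition state is central; the per cent of the stretch says where it lies on the way, which is another measure.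

How high is that saddle point? The climb comes to a barrier of 31.8 kcal/mol in electronic energy above the complex of the two partners at ωB97M-V/def2-TZVP//B3LYP-D3(BJ)/def2-SVP in the gas phase. Beside it stands a barrier of 25.7 kcal/mol in electronic energy above the complex of the two partners at B3LYP-D3(BJ)/def2-SVP in the gas phase. The blind forecast of 35.0 kcal/mol for the barrier in electronic energy above the complex of the two partners at B3LYP-D3(BJ)/def2-SVP in the gas phase came out 9.3 kcal/mol too high.

Do the two breaking bonds move as a pair? Along the path H7-C7 and O6-H6 change together. As for the sequence at H7, the blind forecast that H7-C7 would change before H7-C9 along the path stays open: the calculation does not settle it. The forecast that the path would run in two stages does not hold: the path runs in one stage.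

Look again at H7-C7 and O6-H6, with their two new partners: at 49% of the stretch of the path in which the bonds change, the electronic energy at B3LYP-D3(BJ)/def2-SVP in the gas phase is 25.4 kcal/mol above the complex of the two partners, with H7-C9 at 1.30 Å (bond order 0.51), H6-O1 at 1.17 Å (0.46), H7-C7 at 1.38 Å (0.41), O6-H6 at 1.21 Å (0.41).

At 49% of that stretch the path is not yet at its end: the energy there lies 28.0 kcal/mol above the minimum at the product end of the path. The calculation gives a -2.6 kcal/mol reaction energy in electronic energy between the minima at the two ends of the path at B3LYP-D3(BJ)/def2-SVP in the gas phase.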